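`CO[C-:3]([CH:1]=[CH2:8])[N+:5]#[C:7]C`

What does replacing the methoxy group on C3 by a trimethylsilyl group do to the barrier of this step?

The methoxy member is drawn as `CO[C-:3]([CH:1]=[CH2:8])[N+:5]#[C:7]C>>CO[C:3]1=[CH:1][CH2:8][C:7](C)=[N:5]1`, and the trimethylsilyl member as `C[Si](C)(C)[C-:3]([CH:1]=[CH2:8])[N+:5]#[C:7]C>>C[Si](C)(C)[C:3]1=[CH:1][CH2:8][C:7](C)=[N:5]1`. Read along the chain: C8 is the methylene end of a vinyl unit, C1 joins it to C3, C3 is bonded to N5, and N5 is triply bonded to C7, which carries a methyl group.

Which bonds must change? C7-C8 forms, and this new bond closes the ring. C3-C1 rises to a double bond, C1-C8 drops to a single bond, and N5-C7 drops from a triple to a double bond. The product `COC1=CCC(C)=N1` holds a five-membered ring, and so does `CC1=NC([Si](C)(C)C)=CC1`.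

Where does the change sit? The varied group is bonded to C3, a reacting atom, and C3 is two bonds away from C7 and two bonds away from C8. How high is the barrier in each member? How long is C7-C8 at each saddle point, what charge sits on its two ends, and where does each step end?

Energies are given in electronic energy at ωB97M-V/def2-TZVP//B3LYP-D3(BJ)/def2-SVP in the gas phase, unless something else is named, and a barrier is counted from the reactant at its lowest located minimum. For the step at hand, going from the methoxy member to the trimethylsilyl member raises the barrier in electronic energy above the reactant at its lowest located minimum at ωB97M-V/def2-TZVP//B3LYP-D3(BJ)/def2-SVP in the gas phase by 3.5 kcal/mol, from 7.8 kcal/mol to 11.3 kcal/mol. The geometries carry barriers of their own as well. The barrier in electronic energy above the reactant at its lowest located minimum at B3LYP-D3(BJ)/def2-SVP in the gas phase for the methoxy member, 10.1 kcal/mol, is lower than that for the trimethylsilyl member, 14.9 kcal/mol.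

The saddle points come next. Charges are IAO charges and bond orders are Wiberg bond orders in the IAO basis, at B3LYP-D3(BJ)/def2-SVP. How far has each member travelled along the path there? The transition state is early in both members.

C7-C8 is the one new bond of the step. What is its length at each saddle point? In the optimised structures, C7-C8 at the transition state of the trimethylsilyl member, 2.41 Å, is shorter than that bond at the transition state of the methoxy member, 2.47 Å.

C7 is the atom at which the new bond arrives from the methylene end. What charge does it carry? The charge on C7 at the transition state of the trimethylsilyl member, 0.06 e, is more positive than that at the transition state of the methoxy member, 0.01 e.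

The other end is C8, the methylene carbon. What charge does that atom carry? The charge on C8 at the transition state of the trimethylsilyl member, -0.34 e, is more negative than that at the transition state of the methoxy member, -0.29 e.

Where does each step end, once the ring is closed? For the two ring products, the reaction energy in electronic energy between the separate, relaxed molecules of the two sides at ωB97M-V/def2-TZVP//B3LYP-D3(BJ)/def2-SVP in the gas phase for the methoxy member, -54.4 kcal/mol, is lower than that for the trimethylsilyl member, -49.0 kcal/mol.

Does the charge on C8 at the transition state go along with the barrier here?

In this pair the lower barrier in electronic energy above the reactant at its lowest located minimum at ωB97M-V/def2-TZVP//B3LYP-D3(BJ)/def2-SVP in the gas phase goes with the less negative charge on C8 at the transition state.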